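`COC[C:9](COC)=[S+:1][O-:7].FC(F)(F)[C:3]#[CH:4]`

Look at C9 and you have the single change in this pair. In `COCC(COC)=[S+][O-]` that carbon carries two methoxymethyl groups, and in `C=[S+][O-]` it carries two hydrogens; the partner is `C#CC(F)(F)F` in both reactions, and nothing else differs. Where does the change sit relative to the reacting atoms? Right on one of them, as you can see from the reaction of the methoxymethyl member: `COC[C:9](COC)=[S+:1][O-:7].FC(F)(F)[C:3]#[CH:4]>>COC[C:9]1(COC)[S:1][O:7][CH:4]=[C:3]1C(F)(F)F`. C9 is the carbon that receives a new bond: C9-C3 forms, O7-C4 forms in the same step, and a ring of five atoms closes through C9, S1, O7, C4 and C3. C9-S1 drops to a single bond, and C3-C4 drops from a triple to a double bond. That leaves you three questions. What do the groups on C9 do to the barrier? What happens to the two new bonds? What charge sits on the two ends of C9-C3 in each member?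

Start with the barrier, and for the energies here, the level is ωB97M-V/def2-TZVP//B3LYP-D3(BJ)/def2-SVP in the gas phase and the energies are given in electronic energy, unless something else is named; a barrier is counted from the separated molecules. How high is it in each member? From the hydrogen member to the methoxymethyl member the barrier in electronic energy above the separated molecules at ωB97M-V/def2-TZVP//B3LYP-D3(BJ)/def2-SVP in the gas phase goes down by 1.8 kcal/mol, from 17.8 kcal/mol to 16.0 kcal/mol. Beside that stands a second comparison of the two: the barrier in electronic energy above the separated molecules at B3LYP-D3(BJ)/def2-SVP in the gas phase for the hydrogen member, 7.9 kcal/mol, is higher than that for the methoxymethyl member, 4.1 kcal/mol.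

Now look at each transition state. For all that comes next, bond orders are Wiberg bond orders in the IAO basis and charges are IAO charges, at B3LYP-D3(BJ)/def2-SVP. Where on the path does each saddle point lie? The transition state is early in both members. Take the methoxymethyl member by itself: which of its two new bonds has come further, C9-C3 or O7-C4? At the transition state of the methoxymethyl member, O7-C4 and C9-C3 are about equally far along. Now put the two members side by side: the two members are about the same in the mean share of their change in bond order that the two forming bonds have made, the charge on O7, the charge on C4 and the synchronicity, all at the transition state.

The groups were changed on C9. The next thing to ask about is the charge on that carbon in each member. The charge on C9 at the transition state of the methoxymethyl member, -0.14 e, is more positive than that at the transition state of the hydrogen member, -0.44 e. What about the atom at the other end of C9-C3, the carbon that carries the trifluoromethyl group? The charge on C3 at the transition state of the methoxymethyl member, -0.19 e, is more negative than that at the transition state of the hydrogen member, -0.14 e. And where does each step end? In the ring `COCC1(COC)SOC=C1C(F)(F)F` for one member and `FC(F)(F)C1=COSC1` for the other, and the reaction energy in electronic energy between the separate, relaxed molecules of the two sides at ωB97M-V/def2-TZVP//B3LYP-D3(BJ)/def2-SVP in the gas phase for the hydrogen member, -60.1 kcal/mol, is higher than that for the methoxymethyl member, -61.3 kcal/mol.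

Does the charge on C3 at the transition state go along with the barrier in this pair?

In this pair the lower barrier in electronic energy above the separated molecules at ωB97M-V/def2-TZVP//B3LYP-D3(BJ)/def2-SVP in the gas phase goes with the more negative charge on C3 at the transition state.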